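Start with what the drawing shows. The reactant `[CH2:5]=[N:9][N:1]=[C:4](C)C` is an open chain of four reacting atoms. C4 carries two methyl groups and is double-bonded to N1. N1 is joined by a single bond to N9, and N9 is double-bonded to the methylene carbon C5, which bears only hydrogens. The product `[CH2-:5][N+:9]1=[N:1][C:4]1(C)C` is a ring of three atoms, C4, N1 and N9. In it the two methyl groups still sit on C4, the double bond lies between the two nitrogens, N9 has a formal positive charge, and C5 hangs outside the ring with a formal negative charge. One new bond is needed: C4-N9 forms. In the drawing C4-N1 drops to a single bond, and so does the link from N9 to the methylene carbon. With labels the step is `C[C:4](C)=[N:1][N:9]=[CH2:5]>>C[C:4]1(C)[N+:9]([CH2-:5])=[N:1]1`.

What would one expect from these structures alone? The forecaster reasoned that the open chain is comfortable in its conjugated form. It reasoned that the product pays for a small ring holding a double bond and for separated charges, and that the two methyl groups could not make up for this. The product should therefore lie high above the reactant, and the forecaster concluded that the transition state would look like the product, with the ring all but closed. The forecaster argued that only one bond forms and that the shift of electrons is tied to it, so the path should run over a single maximum without a hidden stop. From the loss of conjugation, the small ring and the charges the forecaster expected a barrier above those of ordinary pericyclic reactions.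

Now the path itself. Two conventions come in at this point: the level is B3LYP-D3(BJ)/def2-SVP in the gas phase and the energies are given in electronic energy, unless something else is named; a barrier is counted from the minimum at the reactant end of the path. Also, by bond order is meant the Wiberg bond order in the IAO basis, by charge the IAO charge.

The thing to watch is the gap between the carbon with the two methyl groups and the nitrogen at the other side of the nitrogen-nitrogen link. The calculation gives a look at it on the reactant side of the summit: at 25% of the stretch of the path in which the bonds change the electronic energy at B3LYP-D3(BJ)/def2-SVP in the gas phase is 47.5 kcal/mol above the minimum at the reactant end of the path, with C4-N9 at 1.89 Å (bond order 0.24).

Where does the summit stand? In the calculation the transition state comes at 53% of the stretch of the path in which the bonds change. On its position: the blind forecast that the transition state would be late does not hold: judged by how far the bond changes have come, the transition state is central.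

Next comes the height of that summit. The calculation gives a barrier of 53.8 kcal/mol in electronic energy above the minimum at the reactant end of the path at B3LYP-D3(BJ)/def2-SVP in the gas phase. A second energy on the same geometry gives a barrier of 55.0 kcal/mol in electronic energy above the minimum at the reactant end of the path at ωB97M-V/def2-TZVP//B3LYP-D3(BJ)/def2-SVP in the gas phase. On the height: the blind forecast of 58.0 kcal/mol for the barrier in electronic energy above the minimum at the reactant end of the path at B3LYP-D3(BJ)/def2-SVP in the gas phase came out 4.2 kcal/mol too high.

Beyond the summit the same contact is again the one to look at, now at the product end, where the ring of three atoms is drawn closed. The calculation finds that at 98% of the stretch of the path in which the bonds change the electronic energy at B3LYP-D3(BJ)/def2-SVP in the gas phase is 43.5 kcal/mol above the minimum at the reactant end of the path, with C4-N9 at 1.50 Å (bond order 0.85).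

One question is left, how the bond changes are spread over the path: the blind forecast that the path would run in one stage holds: along the path the bonds change in one stage.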